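`C/[C:2](C1OCCO1)=[S+:1]\[O-:6].FC(F)(F)[C:3]#[CH:8]`

On C2 of the sulfur compound sit two groups: a methyl group, which both members share, and the group that varies. C2 is double-bonded to S1, and S1 carries O6. The 1,3-dioxolan-2-yl member is drawn as `C/[C:2](C1OCCO1)=[S+:1]\[O-:6].FC(F)(F)[C:3]#[CH:8]>>C[C@@:2]1(C2OCCO2)[S:1][O:6][CH:8]=[C:3]1C(F)(F)F`, and the 4-bromophenyl member as `C/[C:2](c1ccc(Br)cc1)=[S+:1]\[O-:6].FC(F)(F)[C:3]#[CH:8]>>C[C@:2]1(c2ccc(Br)cc2)[S:1][O:6][CH:8]=[C:3]1C(F)(F)F`. The second partner is `[CH:8]#[C:3]C(F)(F)F` in both, with the trifluoromethyl group on C3 and a hydrogen on C8.

C2-C3 and O6-C8 form, and a ring of five atoms closes. The varied group stands on C2, an atom that gains a bond.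

What should that group do to the barrier? The forecaster reasoned that the bromophenyl ring would share the charge of the dipole through conjugation and would stabilize the starting molecule. Part of that stabilization would have to be paid back as C2 becomes tetrahedral. The dioxolane ring should have no pi system to offer, and its oxygens should make C2 a more reactive terminus. The forecaster expected the 1,3-dioxolan-2-yl member to have the lower barrier, and it expected a particular gap between the two.

Barriers are counted from the separated molecules; unless something else is named they are given in electronic energy, in the gas phase, at ωB97M-V/def2-TZVP//B3LYP-D3(BJ)/def2-SVP. The blind forecast that the 1,3-dioxolan-2-yl member would have the lower barrier does not hold: the barrier in electronic energy above the separated molecules at ωB97M-V/def2-TZVP//B3LYP-D3(BJ)/def2-SVP in the gas phase for the 4-bromophenyl member, 17.2 kcal/mol, is lower than that for the 1,3-dioxolan-2-yl member, 19.8 kcal/mol. As for the size of the gap, the blind forecast of 2.0 kcal/mol for the gap by which the 1,3-dioxolan-2-yl member would lie below the other, both barriers taken in electronic energy above the separated molecules at ωB97M-V/def2-TZVP//B3LYP-D3(BJ)/def2-SVP in the gas phase, came out 4.6 kcal/mol too large.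

In the calculation, the barrier in electronic energy above the separated molecules at ωB97M-V/def2-TZVP//B3LYP-D3(BJ)/def2-SVP in the gas phase of the 4-bromophenyl member lies 2.6 kcal/mol below that of the 1,3-dioxolan-2-yl member.

How do the two transition states compare? By bond order is meant the Wiberg bond order in the IAO basis, by charge the IAO charge, at B3LYP-D3(BJ)/def2-SVP. C2 carries the varied group. The bond to ask about next is C2-C3. C2-C3 at the transition state of the 1,3-dioxolan-2-yl member, 2.36 Å, is shorter than that bond at the transition state of the 4-bromophenyl member, 2.40 Å. The charge on that atom is the next question. The charge on C2 at the transition state of the 4-bromophenyl member, -0.09 e, is more positive than that at the transition state of the 1,3-dioxolan-2-yl member, -0.12 e.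

The other end of the ring holds O6-C8, and the question there is how it stands in each member. The two members are about the same in the O6-C8 distance, the charge on O6, the charge on C3 and the charge on C8, all at the transition state.

How evenly do the two new bonds change? At the transition state of the 1,3-dioxolan-2-yl member, O6-C8 and C2-C3 are about equally far along.

Where on the path do the saddle points stand? The transition state is early in both members.

Where does the step end? The reaction energy in electronic energy between the separate, relaxed molecules of the two sides at ωB97M-V/def2-TZVP//B3LYP-D3(BJ)/def2-SVP in the gas phase for the 1,3-dioxolan-2-yl member, -60.2 kcal/mol, is lower than that for the 4-bromophenyl member, -54.5 kcal/mol.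

And the barrier at the level of the geometries? The barrier in electronic energy above the separated molecules at B3LYP-D3(BJ)/def2-SVP in the gas phase for the 4-bromophenyl member, 6.6 kcal/mol, is lower than that for the 1,3-dioxolan-2-yl member, 8.7 kcal/mol.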